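`C=CC[N+:6](=[CH2:1])[O-:4].C[C:7]#[C:9]Br`

What does the group on N6 do to the climb of this cycloaddition, and which other quantity moves with it?

I start with what I can draw. I take the allyl member, `C=CC[N+:6](=[CH2:1])[O-:4].C[C:7]#[C:9]Br>>C=CC[N:6]1[CH2:1][C:9](Br)=[C:7](C)[O:4]1`. One partner is `C=CC[N+:6](=[CH2:1])[O-:4]`. Its reacting unit is three atoms long: C1, N6 and O4. C1 is double-bonded to N6. N6 carries the formal plus charge, and O4 carries the formal minus charge. The other partner is `C[C:7]#[C:9]Br`, the same molecule in all five members. Its triple bond joins C7, which bears a methyl group, to C9, which bears bromine. The reacting atoms have the same labels in every member, and I keep to them throughout.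

Now the bonds. Two bonds form: C1-C9 and O4-C7. None breaks. C1-N6 drops to a single bond. C9-C7 is drawn triple in the partner and double in the product. N6-O4 is drawn single on both sides. The product is `C=CC[N:6]1[CH2:1][C:9](Br)=[C:7](C)[O:4]1`, and its formal charges are gone. C1 ends as a ring methylene, bonded to N6 and C9. C9 keeps its bromine and C7 keeps its methyl group. At the transition state the reacting atoms form a ring of five atoms: C1, N6, O4, C7 and C9. That holds for all five members.

What differs? Only the group on N6. N6 stands in the ring, between C1 and O4. The atom of the group bonded to N6 therefore stands two bonds from C1 and two bonds from O4. It stands three bonds from C9 and three bonds from C7. No atom of the group takes part in a bond that forms.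

I sort the members by the atom bonded to N6. Three members have a methylene carbon there: the allyl member, the (methoxycarbonyl)methyl member `C=[N+]([O-])CC(=O)OC` and the ethyl member `C=[N+]([O-])CC`. Beyond that methylene, the allyl member has a carbon-carbon double bond, the (methoxycarbonyl)methyl member has an ester group and the ethyl member has a methyl group. Two members have a ring carbon there. The cyclopropyl member `C=[N+]([O-])C1CC1` carries a three-membered ring, and the phenyl member `C=[N+]([O-])c1ccccc1` carries a six-membered ring.

Does my sorting by that atom also sort the barriers? I need energies now, and I fix the convention: unless something else is named, an energy here is an electronic energy at ωB97M-V/def2-TZVP on geometries from B3LYP-D3(BJ)/def2-SVP in the gas phase, and a barrier is counted from the separated molecules. In the calculation the five members stand in rising order of the barrier in electronic energy above the separated molecules at ωB97M-V/def2-TZVP//B3LYP-D3(BJ)/def2-SVP in the gas phase: the (methoxycarbonyl)methyl member, 9.5 kcal/mol, and the phenyl member, 9.5 kcal/mol, about the same; the allyl member, 11.9 kcal/mol, and the ethyl member, 12.3 kcal/mol, and the cyclopropyl member, 12.8 kcal/mol, about the same. For the whole set I note a range of 3.3 kcal/mol between the lowest and the highest value of the barrier in electronic energy above the separated molecules at ωB97M-V/def2-TZVP//B3LYP-D3(BJ)/def2-SVP in the gas phase in the series.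

I turn to the saddle points. How far have the two new bonds come there? I fix one more convention: by bond order is meant the Wiberg bond order in the IAO basis, by charge the IAO charge, at B3LYP-D3(BJ)/def2-SVP. The transition state is early in all five members. Now the two distances, in the order of my sorting. The members with a methylene carbon on N6 show 2.19 Å for C1-C9 and 2.23 Å for O4-C7 at the transition state of the allyl member, 2.21 Å for C1-C9 and 2.25 Å for O4-C7 at the transition state of the (methoxycarbonyl)methyl member and 2.18 Å for C1-C9 and 2.22 Å for O4-C7 at the transition state of the ethyl member. The members with a ring carbon on N6 show 2.16 Å for C1-C9 and 2.24 Å for O4-C7 at the transition state of the cyclopropyl member and 2.22 Å for C1-C9 and 2.28 Å for O4-C7 at the transition state of the phenyl member.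

What about charge? I pick one atom, C9, the carbon that bears bromine. The methylene members carry -0.24 e on C9 at the transition state of the allyl member, -0.25 e on C9 at the transition state of the (methoxycarbonyl)methyl member and -0.24 e on C9 at the transition state of the ethyl member. The ring-carbon members carry -0.23 e on C9 at the transition state of the cyclopropyl member and -0.24 e on C9 at the transition state of the phenyl member. I look at O4 as well, the atom that carried the formal minus charge. The methylene members have -0.45 e on O4 at the transition state of the allyl member, -0.44 e on O4 at the transition state of the (methoxycarbonyl)methyl member and -0.44 e on O4 at the transition state of the ethyl member. The ring-carbon members have -0.45 e on O4 at the transition state of the cyclopropyl member and -0.45 e on O4 at the transition state of the phenyl member.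

One quantity remains: the energy of the whole step, from the two separate partners to the finished ring. Here the five members stand in rising order of the reaction energy in electronic energy between the separate, relaxed molecules of the two sides at ωB97M-V/def2-TZVP//B3LYP-D3(BJ)/def2-SVP in the gas phase: the (methoxycarbonyl)methyl member, -60.1 kcal/mol; the phenyl member, -58.9 kcal/mol; the allyl member, -57.2 kcal/mol, and the cyclopropyl member, -57.1 kcal/mol, and the ethyl member, -56.5 kcal/mol, about the same.

Does the reaction energy go along with the barrier here?

Among the five members, in every pair that differs in both, the lower barrier in electronic energy above the separated molecules at ωB97M-V/def2-TZVP//B3LYP-D3(BJ)/def2-SVP in the gas phase goes with the lower reaction energy between the separate, relaxed molecules of the two sides.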